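I start from the drawing, `C[C:9](C)(O[C:5](N)=[O:4])[C:2](=O)O`. C9 is a quaternary carbon. It carries two methyl groups, the carboxyl carbon C2 and an ether oxygen. That oxygen leads on to C5, the carbamate carbon, which bears an amino group and the doubly bonded O4. C2 has its own carbonyl oxygen and a hydroxyl group.

Now the product, `C[C:9]1(C)O[C:5]1(N)[O:4][C:2](=O)O`. I list what must happen. C9-C2 breaks. C2-O4 forms. C9-C5 forms, and that new bond closes a three-membered ring of C9, the ether oxygen and C5. C5-O4 drops to a single bond. So the carboxyl group moves from carbon to oxygen, and C5 ends with four single bonds. The reacting atoms C9, C2, O4 and C5 make a ring of four atoms at the transition state.

What would one expect from this alone? The forecaster reasoned that the two methyl groups on C9 would steady positive character as the carboxyl carbon departs. It reasoned that the nitrogen lone pair would push density toward O4, so that O4 should be willing to catch C2. The forecaster pictured C2 sliding over to O4 while C9 and C5 would still be apart. The ring closure was expected to need the greatest distortion at C5, so it should come at the end. From this the forecaster concluded that the path would run in two stages through one saddle, carboxyl transfer and then closure. The forecaster judged that the small ring would make the product costly, so the transition state should be late. For the same reason the barrier was expected to be very high.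

I need conventions before I walk the path. For the bonds, by bond order is meant the Wiberg bond order in the IAO basis. For the heights, energies are given in electronic energy at B3LYP-D3(BJ)/def2-SVP in the gas phase, unless something else is named, and a barrier is counted from the minimum at the reactant end of the path.

I begin at the reactant end and look at the four reacting atoms. There, 1% into the stretch of the path in which the bonds change, the electronic energy at B3LYP-D3(BJ)/def2-SVP in the gas phase stands at 36.8 kcal/mol above the minimum at the reactant end of the path; C9-C5 is 2.22 Å long (bond order 0.01), C2-O4 is 2.15 Å long (0.08), C9-C2 is 1.71 Å long (0.83).

Next I want the top. Where does it lie? On the path, the transition state comes at 58% of the stretch of the path in which the bonds change. The climb to it comes out as a 93.1 kcal/mol barrier in electronic energy above the minimum at the reactant end of the path at B3LYP-D3(BJ)/def2-SVP in the gas phase. A second treatment on the same geometry gives a 91.0 kcal/mol barrier in electronic energy above the minimum at the reactant end of the path at ωB97M-V/def2-TZVP//B3LYP-D3(BJ)/def2-SVP in the gas phase. Concerning the height, the blind forecast of 65.0 kcal/mol for the barrier in electronic energy above the minimum at the reactant end of the path at B3LYP-D3(BJ)/def2-SVP in the gas phase was 28.1 kcal/mol too low.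

How do the bonds stand at the top? In the optimised saddle point, at the transition state, C2-O4 is further along than C9-C5. Also, C9-C2 and C2-O4 are about equally far along at the transition state. As for its place among the bond changes, the blind forecast that the transition state would be late does not hold: judged by how far the bond changes have come, the transition state is central.

Now the sequence. I check each forming bond by its midpoint. For the oxygen capture, C2-O4 reaches half of its change at 46% of the stretch of the path in which the bonds change. For the ring closure, C9-C5 reaches half of its change at 66% of that stretch. The blind forecast that C2-O4 would change before C9-C5 along the path holds: along the path C2-O4 changes before C9-C5.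

Does that spacing split the path? The forecast that the path would run in two stages does not hold: the path has a single stage.

I finish at the product end and look at the same three distances once again. There, 97% into the stretch of the path in which the bonds change, the electronic energy at B3LYP-D3(BJ)/def2-SVP in the gas phase stands at 66.0 kcal/mol above the minimum at the reactant end of the path; C9-C5 is 1.55 Å long (bond order 0.85), C2-O4 is 1.38 Å long (0.95), C9-C2 is 2.56 Å long (0.01).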